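`c1coc([C@@:10]23[CH:6]=[CH:4][C@@H:7]([CH:8]=[CH:9]2)[CH2:11][CH2:1]3)c1`

C10-C1 and C7-C11 are the two bonds that have to break in the step we have on the board, `c1coc([C@@:10]23[CH:6]=[CH:4][C@@H:7]([CH:8]=[CH:9]2)[CH2:11][CH2:1]3)c1>>c1coc(-[c:10]2[cH:6][cH:4][cH:7][cH:8][cH:9]2)c1.[CH2:11]=[CH2:1]`. No new bond joins atoms that were apart on the left. Let us read that left side slowly. C10 carries the furan ring and is bonded to C6, C9 and C1; C7 carries a hydrogen and is bonded to C4, C8 and C11. C11 and C1 make up the two-carbon bridge between those two bridgeheads, and that bridge leaves as `[CH2:11]=[CH2:1]`. C11-C1 rises to a double bond. What stays behind is the six-membered ring C10, C6, C4, C7, C8, C9. On the left it holds two drawn double bonds, C6-C4 and C8-C9; on the right it is the arene ring of `[cH:7]1[cH:4][cH:6][c:10](-c2ccco2)[cH:9][cH:8]1`, where C10-C6, C10-C9, C4-C7 and C7-C8 gain double-bond character. The furan ring rides along on C10, drawn the same on both sides. As drawn, from left to right, this step is a retro-Diels-Alder loss of an alkene from a bicyclooctadiene to an arene.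

The saddle point between these two sides and the minima on either side of it were optimised at B3LYP-D3(BJ)/def2-SVP. We also have two other levels, M06-2X/6-311+G(d,p) and ωB97X-D/def2-SVP, each a single point on those geometries. That leaves us some questions for the board. What does each of these two levels do to the barrier? How high is the barrier at each level? And what reaction energy does each level give for the loss of `C=C`? The level is B3LYP-D3(BJ)/def2-SVP in the gas phase and the energies are given in electronic energy, unless something else is named; a barrier is counted from the reactant at its lowest located minimum.

We take the two single points in turn, beginning with the shift for the first of them. Set against B3LYP-D3(BJ)/def2-SVP, M06-2X/6-311+G(d,p)//B3LYP-D3(BJ)/def2-SVP raises the barrier, counted from the reactant at its lowest located minimum, by 4.9 kcal/mol, both in electronic energy in the gas phase. Now we write up the second single point. Set against B3LYP-D3(BJ)/def2-SVP, ωB97X-D/def2-SVP//B3LYP-D3(BJ)/def2-SVP raises the barrier, counted from the reactant at its lowest located minimum, by 9.1 kcal/mol, both in electronic energy in the gas phase.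

Next we turn to the barriers themselves, starting from the level of the geometry. In the calculation, the barrier in electronic energy above the reactant at its lowest located minimum in the gas phase, always with the saddle point and the minima on both sides as optimised at B3LYP-D3(BJ)/def2-SVP, comes to 24.7 kcal/mol at B3LYP-D3(BJ)/def2-SVP, 29.7 kcal/mol at M06-2X/6-311+G(d,p) and 33.9 kcal/mol at ωB97X-D/def2-SVP.

Now the end points: we set `c1coc([C@]23C=C[C@H](C=C2)CC3)c1` on one side, and `c1ccc(-c2ccco2)cc1` with `C=C` on the other. Our opening entry on the board is a reaction energy of -8.6 kcal/mol in electronic energy between the separate, relaxed molecules of the two sides at B3LYP-D3(BJ)/def2-SVP in the gas phase. Beside it we write a reaction energy of -3.5 kcal/mol in electronic energy between the separate, relaxed molecules of the two sides at M06-2X/6-311+G(d,p)//B3LYP-D3(BJ)/def2-SVP in the gas phase. The closing entry is a reaction energy of -0.5 kcal/mol in electronic energy between the separate, relaxed molecules of the two sides at ωB97X-D/def2-SVP//B3LYP-D3(BJ)/def2-SVP in the gas phase.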